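`Cl[C:1]#[N+:6][O-:5].c1coc([CH:8]=[S:2])n1`

Two bonds to make, C1-S2 and O5-C8, and no atom pair pulled apart, in `Cl[C:1]#[N+:6][O-:5].c1coc([CH:8]=[S:2])n1>>Cl[C:1]1=[N:6][O:5][C@@H:8](c2ncco2)[S:2]1`. As drawn, from left to right, this step is a 1,3-dipolar cycloaddition of a nitrile oxide to a thiocarbonyl group. Notes on the left side: `[O-:5][N+:6]#[C:1]Cl` is the nitrile oxide, where C1 carries a chlorine atom and a triple bond to N6, N6 has a formal positive charge, and O5, singly bonded to N6, has a formal negative charge. Its partner `[S:2]=[CH:8]c1ncco1` is a thioaldehyde: C8 carries one hydrogen, a double bond to S2, and an oxazole ring. That ring is five-membered and is joined to C8 through the ring carbon between its oxygen and its nitrogen. On the right, `Cl[C:1]1=[N:6][O:5][C@@H:8](c2ncco2)[S:2]1` is one molecule, with a new five-membered ring built from C1, N6, O5, C8 and S2. The new bond C1-S2 joins the nitrile oxide carbon to the sulfur, and the new bond O5-C8 joins the oxygen to the thiocarbonyl carbon. S2-C8 drops to a single bond. C1-N6 is triple on the left and double on the right. Both formal charges are gone, with N6 and O5 neutral as drawn. C8 now has four different groups, namely hydrogen, O5, S2 and the oxazole ring, and is drawn with one definite configuration. One set of geometries, optimised at B3LYP-D3(BJ)/def2-SVP, serves both levels; all energies are electronic energies in the gas phase; a reaction energy is the difference between the separate, relaxed molecules of the two sides. This step's reaction energy reads -49.0 kcal/mol at M06-2X/def2-TZVP and -53.3 kcal/mol at ωB97M-V/def2-TZVP: a shift of -4.3 kcal/mol. Within the class, over 71 counted steps, the median shift is -3.2 kcal/mol and eight of ten fall between -4.5 kcal/mol and -2.2 kcal/mol; this step, one of those counted, lies inside that span. With a further step of this class in hand, its reaction energy at M06-2X/def2-TZVP less 3.2 kcal/mol stands for the one at ωB97M-V/def2-TZVP, give or take 1.3 kcal/mol (how far the span above reaches from its median); the margin is on the shift between the two levels alone, not on how accurate either level is. On this step: -49.0 kcal/mol less 3.2 kcal/mol gives -52.2 kcal/mol; the calculation at ωB97M-V/def2-TZVP has -53.3 kcal/mol, a gap of 1.1 kcal/mol, inside the margin.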